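Let us start with the drawing on the board: `C/[CH:6]=[C:7](\Cl)C(=[OH+])[CH:1]=[CH2:9]>>C[C@H:6]1[CH2:9][CH+:1]C(O)=[C:7]1Cl`

On the left, C6 carries a methyl group and one hydrogen, and its double-bond partner C7 carries the chlorine. C7 is joined to the carbonyl carbon, whose oxygen is protonated and holds the positive charge as drawn. That same carbon also carries the vinyl group, with C1 attached to it and C9 as the methylene end. Walking along the chain from C6 to C9, we pass C7, the carbonyl carbon and C1. So the two ends of this chain are C6 and C9, and these are the atoms that meet on the right.

On the right, C9-C6 is a new bond. The product holds a five-membered ring. C9-C1 drops to a single bond, and C7-C6 drops to a single bond. The oxygen now stands as a hydroxyl group, its carbon is drawn double-bonded to C7, and the positive charge is drawn on C1. Nothing leaves the molecule, and the chlorine and the methyl group stay where they were.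

The step drawn here, read from left to right, is a Nazarov cyclisation.

How high is the saddle point between these two ends? Once we have one figure, what happens to it as we pass from one kind of energy to the next, and in which direction does each term move it? And where does the step end, relative to where it began?

We fix the convention on the board: barriers are counted from the reactant at its lowest located minimum; unless something else is named they are given in electronic energy, in the gas phase, at ωB97M-V/def2-TZVP//B3LYP-D3(BJ)/def2-SVP.

We begin with the bare electronic energy. For this ring closure the calculation finds a barrier of 20.6 kcal/mol in electronic energy above the reactant at its lowest located minimum at ωB97M-V/def2-TZVP//B3LYP-D3(BJ)/def2-SVP in the gas phase.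

Zero-point energy is the vibrational energy that a structure retains even in its lowest vibrational state. With that term included, the closure has a barrier of 20.2 kcal/mol in electronic energy with zero-point energy above the reactant at its lowest located minimum at ωB97M-V/def2-TZVP//B3LYP-D3(BJ)/def2-SVP in the gas phase.

Enthalpy is the next column on our board. Here we write down a barrier of 19.6 kcal/mol in enthalpy above the reactant at its lowest located minimum at ωB97M-V/def2-TZVP//B3LYP-D3(BJ)/def2-SVP in the gas phase.

Free energy comes next, in its harmonic treatment. That column carries a barrier of 21.4 kcal/mol in free energy (harmonic, 1 atm) above the reactant at its lowest located minimum at ωB97M-V/def2-TZVP//B3LYP-D3(BJ)/def2-SVP in the gas phase.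

Now we treat the low modes after Grimme. The closure then has a barrier of 21.1 kcal/mol in free energy (low modes after Grimme, 1 atm) above the reactant at its lowest located minimum at ωB97M-V/def2-TZVP//B3LYP-D3(BJ)/def2-SVP in the gas phase.

The standard state remains. The harmonic column now carries a barrier of 21.4 kcal/mol in free energy (harmonic, 1 M) above the reactant at its lowest located minimum at ωB97M-V/def2-TZVP//B3LYP-D3(BJ)/def2-SVP in the gas phase. The column after Grimme carries a barrier of 21.1 kcal/mol in free energy (low modes after Grimme, 1 M) above the reactant at its lowest located minimum at ωB97M-V/def2-TZVP//B3LYP-D3(BJ)/def2-SVP in the gas phase.

That leaves the far end of the path, the ring with its charge on C1.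

The step has a reaction energy in electronic energy between the minima at the two ends of the path at ωB97M-V/def2-TZVP//B3LYP-D3(BJ)/def2-SVP in the gas phase that comes to -10.2 kcal/mol.

The closure also shows a reaction energy in electronic energy between the minima at the two ends of the path at B3LYP-D3(BJ)/def2-SVP in the gas phase that comes to -8.5 kcal/mol.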